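In the reaction `O=[c:1]1[o:9][c:8](-c2cccc(-c3ccccc3Cl)c2)[n:3][s:2]1>>O=[C:1]=[O:9].Clc1ccccc1-c1cccc([C:8]#[N+:3][S-:2])c1`, C1 bears a carbonyl oxygen outside the ring and is bonded to S2 and O9, while C8 bears a phenyl ring and is bonded to O9 and N3. As drawn, from left to right, this step is a loss of carbon dioxide from a 1,3,4-oxathiazol-2-one to a nitrile sulfide.

The reactant is a neutral heterocycle, a five-membered ring of two carbons, one oxygen, one nitrogen and one sulfur. The phenyl ring on C8 carries a second substituent at its meta position, an aryl group in which a chlorine stands ortho to the bond joining the two rings. Neither C1 nor C8 carries a hydrogen, and S2 and N3 have no substituent outside the ring.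

The product side holds two separate molecules. One is carbon dioxide, built from C1, O9 and the carbonyl oxygen of the reactant. The other is the nitrile sulfide, an open chain of C8, N3 and S2 with the chlorinated biaryl unit attached at C8.

C8-O9 breaks and S2-C1 breaks, and these two bonds are gone on the product side. No bond joins two atoms that were unbonded in the reactant. C1-O9 rises to a double bond, so that C1 is doubly bonded to both of its oxygens. C8-N3, drawn as a double bond in the ring, is drawn as a triple bond in the nitrile sulfide. S2 is now a terminal atom bonded to N3 alone, and the drawing gives it a formal negative charge and N3 a formal positive charge.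

Only the level of the energy changes: the geometries are those of B3LYP-D3(BJ)/def2-SVP; the energies are electronic, in the gas phase; by reaction energy is meant the difference between the separate, relaxed molecules of the two sides. For this step the calculation gives a reaction energy of 9.8 kcal/mol at B3LYP/def2-SVP and of 14.7 kcal/mol at B3LYP-D3(BJ)/def2-SVP, a shift of +4.9 kcal/mol. Within the class, over 261 counted steps, shifts run from +4.5 kcal/mol to +5.3 kcal/mol in eight cases of ten, with a median of +4.8 kcal/mol; this step, one of those counted, lies inside that span. Given a further step of the class, the estimate of the reaction energy at B3LYP-D3(BJ)/def2-SVP is the value at B3LYP/def2-SVP plus 4.8 kcal/mol, give or take 0.5 kcal/mol (how far the span above reaches from its median); the margin is on the shift between the two levels alone, not on how accurate either level is. Applied to this step, the rule turns 9.8 kcal/mol into 14.6 kcal/mol (plus 4.8 kcal/mol); the calculation at B3LYP-D3(BJ)/def2-SVP has 14.7 kcal/mol; 0.1 kcal/mol apart, inside the margin.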